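The diene `CO/[CH:5]=[CH:9]/[CH:7]=[CH2:1]` carries a methoxy group on its end carbon C5, and C1 at the other end is a methylene end. The dienophile `O=C[C:8](F)=[CH2:6]` carries a fluorine and a formyl group on C8, while C6 is a methylene end. In the second reaction the diene is `C/[CH:5]=[CH:9]/[CH:7]=[CH2:1]`, with a methyl group on C5 and the same dienophile.

Which bonds change? The methoxy reaction as drawn is `CO/[CH:5]=[CH:9]/[CH:7]=[CH2:1].O=C[C:8](F)=[CH2:6]>>CO[C@@H:5]1[CH:9]=[CH:7][CH2:1][C@:8](F)(C=O)[CH2:6]1`. Two bonds form, C1-C8 and C5-C6, and a ring of six atoms closes in the product. C1-C7, C9-C5 and C8-C6 each drop to a single bond, and C7-C9 rises to a double bond. The group that differs between the two reactions therefore stands directly on C5, an atom that takes on a new bond.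

What does the exchange of one group for the other do to the barrier? The forecaster reasoned that a methoxy group is a much stronger donor than a methyl group. It reasoned that the oxygen lone pair would raise the diene's highest occupied orbital and concentrate its coefficient on C1. That should strengthen the main orbital interaction with the dienophile. It expected a methyl group to act the same way, much more weakly. The forecaster concluded that the methoxy member would have the lower barrier, and it guessed the size of the gap as well.

Unless something else is named, an energy here is an electronic energy at ωB97M-V/def2-TZVP on geometries from B3LYP-D3(BJ)/def2-SVP in the gas phase and a barrier is counted from the separated molecules. On the direction of the effect, the blind forecast that the methoxy member would have the lower barrier does not hold: the barrier in electronic energy above the separated molecules at ωB97M-V/def2-TZVP//B3LYP-D3(BJ)/def2-SVP in the gas phase for the methyl member, 17.4 kcal/mol, is lower than that for the methoxy member, 18.7 kcal/mol. The blind forecast of 3.5 kcal/mol for the gap by which the methoxy member would lie below the other, both barriers taken in electronic energy above the separated molecules at ωB97M-V/def2-TZVP//B3LYP-D3(BJ)/def2-SVP in the gas phase, came out 4.8 kcal/mol too large. In the calculation, the barrier in electronic energy above the separated molecules at ωB97M-V/def2-TZVP//B3LYP-D3(BJ)/def2-SVP in the gas phase of the methoxy member lies 1.3 kcal/mol above that of the methyl member.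

The transition states come next, and by bond order is meant the Wiberg bond order in the IAO basis, at B3LYP-D3(BJ)/def2-SVP. The group was exchanged at C5, and the bond to ask about there is C5-C6. The two members are about the same in the mean share of their change in bond order that the two forming bonds have made and the share of its change in bond order that C5-C6 has made, all at the transition state.

What of the bond at the other end of the diene, C1-C8? The share of its change in bond order that C1-C8 has made at the transition state of the methyl member, 23%, is smaller than that at the transition state of the methoxy member, 29%. C5-C6 is further along than C1-C8 at the transition state of the methyl member.

How evenly do the two new bonds change in each member? The synchronicity at the transition state of the methyl member, 0.68, is smaller than that at the transition state of the methoxy member, 0.80.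

Where on the path do these transition states lie? The transition state is early in both members.

Where does the step end? The reaction energy in electronic energy between the separate, relaxed molecules of the two sides at ωB97M-V/def2-TZVP//B3LYP-D3(BJ)/def2-SVP in the gas phase for the methoxy member, -43.9 kcal/mol, is higher than that for the methyl member, -48.0 kcal/mol.

And how do the two barriers look with the method that supplied the geometries? The barrier in electronic energy above the separated molecules at B3LYP-D3(BJ)/def2-SVP in the gas phase for the methoxy member, 11.9 kcal/mol, is higher than that for the methyl member, 10.3 kcal/mol.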